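The bond that turns comes first. In `[c:2]1([c:8]([Cl:1])cc(c[c:3]1Cl)C(F)(F)F)-[n:7]1[c:4]([NH2:6])cc([n:5]1)SC`, case A, that bond is N7-C2. It joins a pyrazole ring to a benzene ring. N7 sits between C4 and N5 in the pyrazole ring. C2 sits between C3 and C8 in the benzene ring. In `o1[n:13][c:16]([c:9]([NH:11]C(=O)OCc2c(cccc2Cl)F)c1)-[c:14]1[c:12]([Cl:15])ccc[c:17]1Cl`, case B, the bond is C16-C14. It joins an isoxazole ring to a benzene ring. C16 sits between C9 and N13, and the ring oxygen is bonded to N13. C14 sits between C12 and C17. I want numbers for these two turns. The geometries and energies come from a neural network potential, OrbMol v2. I see one job in both drawings. In each the step is a biaryl-type turn through the plane. I read the neighbours now. Next to the axis of case A, C3 bears a chlorine, C8 bears a chlorine, C4 bears an amino group and N5 is bare. Of the four atoms beside the axis of case B, C9 bears a nitrogen substituent, N13 is bare, C17 bears a chlorine and C12 bears a chlorine. The benzene side reads alike in my two drawings. The other side differs at the axis itself. Case A holds the bond on a ring nitrogen, N7. Case B holds it on a ring carbon, C16. Each nitrogen group carries a hydrogen I can follow: H6 on the nitrogen at C4, H11 on N11. Cl1 sits on C8, and Cl15 sits on C12. I keep these labels at hand for the top of each turn. Away from the axis, I find a methylthio group on the pyrazole ring and a trifluoromethyl group on the benzene ring of case A. Case B carries a carbamate at N11, ending in a benzyl group with fluorine and chlorine on its ring. These molecules differ in more than the groups next to the axis. I take case A now. Which neighbour meets which at the top? At the saddle point C4 of case A faces C8 and N5 faces C3. Where C4 of case A passes C8, the nearest approach is H6···Cl1 at 2.24 Å. A word on my numbers comes here. The potential stands in for ωB97M-V with def2-TZVPD. Now I turn to the energies. Barriers start from the starting minimum, as gas-phase electronic energy. I read off a climb of 28.6 kcal/mol to the saddle point for case A. A single starting conformer stands behind each barrier. At the transition state the twist of one ring against the other of case A comes to 8°; it is about 75° in the form it leaves and about 75° in the form it reaches. The end of case A lies at 0.0 kcal/mol against the start, which counts as level. I move on to the second drawing and trace the same steps. Going through the plane brings C9 of case B past C12 and N13 past C17. Where C9 of case B passes C12, H11···Cl15 closes to 2.73 Å at the transition state. N11-C9 of case B turns as well on the way. My reading for this turn is a 20.5 kcal/mol barrier for case B. The twist of one ring against the other of case B is about 70° in the form it leaves, 3° at the saddle point and about 75° in the form it reaches. The step of case B ends 1.1 kcal/mol above its start. One limit stays with me. A single saddle point was found in each molecule, and more may exist. I now set the two turns side by side. Case B passes over a barrier 8.1 kcal/mol lower than that of case A.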